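What could the forecaster see, and what could it not? Its view stopped at the structures: atoms, connections and the bonds that must change, with no energy, no length and no saddle point to go on. The step as drawn is `Br/[CH:5]=[CH:6]/[CH2:7][B:9]1OCCO1>>Br[C@@H:5]([CH:6]=[CH2:7])[B:9]1OCCO1`.

As drawn, from left to right, this step is a 1,3-borotropic shift of an allylboron compound.

What can be read off the drawing? On the left, bromine sits on C5, a double bond joins C5 and C6, and the boron hangs on C7. On the right, C5 carries both the bromine and the boron, and the double bond lies between C6 and C7. A five-membered ring of two carbons, two oxygens and one boron stands unchanged on both sides. The drawing also names the changes: B9-C7 breaks, B9-C5 forms, C6-C5 drops to a single bond and C7-C6 rises to a double bond.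

The drawing leaves three questions open. How long are the two bonds to boron at the transition state? Where on the path does that point lie? How high is the climb?

The forecaster pictured the boron bridging C5 and C7 in a cyclic arrangement, with the empty orbital of boron accepting from the alkene. The forecaster reasoned that the two ring oxygens would give electrons into that orbital and blunt the boron as an electrophile. The forecaster judged that this would raise the barrier. The forecaster guessed one figure for that barrier from this argument. A cyclic and nearly symmetric bridge should keep the transition state near the middle of the path, so the forecaster judged it central. The boron would stand at roughly equal distance from the two end carbons, with B9-C5 a little the shorter of the two. Both bonds were thought to be stretched beyond a normal single bond between boron and carbon.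

Is there a single saddle point to examine at all? The calculation locates one with a single imaginary frequency of 506i cm-1, and the path runs in one stage.

Start with the bond that forms. The optimised structures have B9-C5 at 1.57 Å at the product end of the path and B9-C5 at 1.83 Å at the transition state. The forecast of 2.08 Å for B9-C5 was 0.25 Å too long.

Now the bond that breaks. Its computed values are B9-C7 at 1.57 Å at the reactant end of the path and B9-C7 at 1.89 Å at the transition state. The forecast of 2.20 Å for B9-C7 was 0.31 Å too long.

Distances alone give no measure of progress along the path, and for that question a bond order is needed. By bond order is meant the Wiberg bond order in the IAO basis, by charge the IAO charge, at B3LYP-D3(BJ)/def2-SVP. The two bonds to boron stand at a bond order of 0.51 for B9-C5 at the transition state and a bond order of 0.46 for B9-C7. The two carbon-carbon bonds of the allyl unit come with a bond order of 1.31 for C7-C6 and a bond order of 1.23 for C6-C5. Set against the ends of the path, B9-C5 has covered 53% of the way to its product bond order, and B9-C7 has covered 52% of the way to its product bond order. On average the two forming and breaking bonds stand at 53% of their change in bond order. The blind forecast that the transition state would be central holds: this is a central transition state.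

Does the comparison of the two bonds to boron add anything? B9-C5 and B9-C7 are about equally far along at the transition state. The motion across the saddle point can be asked the same question. Of the stretching of the two forming and breaking bonds in the imaginary mode, B9-C5 makes up 48%.

What happens at the two end carbons? C5 has a charge of -0.22 e on C5 at the reactant end of the path and a charge of -0.29 e on C5 at the transition state. Its partner at the far end of the allyl unit, C7, has a charge of -0.40 e on C7 at the reactant end of the path and a charge of -0.35 e on C7 at the transition state.

That leaves the energies, and a figure means nothing until its terms are fixed. The level is ωB97M-V/def2-TZVP//B3LYP-D3(BJ)/def2-SVP in the gas phase and the energies are given in free energy (harmonic, 1 M), unless something else is named; a barrier is counted from the minimum at the reactant end of the path.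

What separates the two ends of the path? The computed answer is a reaction energy in free energy (harmonic, 1 M) between the minima at the two ends of the path at ωB97M-V/def2-TZVP//B3LYP-D3(BJ)/def2-SVP in the gas phase that comes to 0.8 kcal/mol.

Could a surrounding medium move the climb? For one model of a polar medium, going from the gas phase to a conductor-like polarizable continuum model of acetonitrile at B3LYP-D3(BJ)/def2-SVP, in electronic energy, moves the barrier, counted from the reactant at its lowest located minimum, by 0.4 kcal/mol, which counts as about the same. For a model of a nonpolar medium, going from the gas phase to a conductor-like polarizable continuum model of toluene at B3LYP-D3(BJ)/def2-SVP, in electronic energy, moves the barrier, counted from the reactant at its lowest located minimum, by 0.2 kcal/mol, which counts as about the same.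

How much hangs on the method chosen for the energy? In the calculation, keeping the structures of the saddle point and of the minima on both sides as B3LYP-D3(BJ)/def2-SVP gave them, the barrier in free energy (harmonic, 1 M) above the minimum at the reactant end of the path in the gas phase is 45.9 kcal/mol at B3LYP-D3(BJ)/def2-SVP, 47.9 kcal/mol at B3LYP-D3(BJ)/def2-TZVP, 42.9 kcal/mol at M06-2X/def2-TZVP, 41.0 kcal/mol at PBE0-D3(BJ)/def2-SVP and 44.3 kcal/mol at ωB97M-V/def2-TZVP. The blind forecast of 34.0 kcal/mol for the barrier in free energy (harmonic, 1 M) above the minimum at the reactant end of the path at ωB97M-V/def2-TZVP//B3LYP-D3(BJ)/def2-SVP in the gas phase was 10.3 kcal/mol too low.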